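Start at the reactant end, with every bond still as drawn. The reactant is `C/[C:7]([CH:5]=O)=[C:6](\C)[CH2:9]O`, an alkene that carries four groups. C7 holds a methyl group and the aldehyde carbon C5. C6 holds the other methyl group and the hydroxymethyl carbon C9. The products are `O=[CH:5][CH2:9]O` and `C[C:7]#[C:6]C`. Written out in full, the step is `C/[C:7]([CH:5]=O)=[C:6](\C)[CH2:9]O>>O=[CH:5][CH2:9]O.C[C:7]#[C:6]C`.

Reading one side against the other gives the list of bonds that change. C9-C6 breaks. C7-C5 breaks. C9-C5 forms, and it joins the two departing carbons into the hydroxy aldehyde. C6 and C7 keep their methyl groups and are drawn with a triple bond between them in the alkyne. The reacting atoms C5, C7, C6 and C9 make a ring of four atoms at the transition state.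

Three things are open. How high is the climb for trading two carbon-carbon bonds for one within such a ring? Do the two breaking bonds go as a pair, or one and then the other? And where along the way does the top lie?

Some conventions are needed to follow the path. For the bond data, bond orders are Wiberg bond orders in the IAO basis and charges are IAO charges. For the energies, the level is B3LYP-D3(BJ)/def2-SVP in the gas phase and the energies are given in electronic energy, unless something else is named; a barrier is counted from the minimum at the reactant end of the path.

The place to look on the way up is C9, which has to leave C6 and find C5, while C5 still hangs on C7. In the calculation, 26% into the stretch of the path in which the bonds change, the electronic energy at B3LYP-D3(BJ)/def2-SVP in the gas phase stands at 51.4 kcal/mol above the minimum at the reactant end of the path; C9-C5 is 2.35 Å long (bond order 0.05), C9-C6 is 1.81 Å long (0.85), C7-C5 is 1.49 Å long (0.95).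

Next, where is the top? The calculation finds that the transition state comes at 62% of the stretch of the path in which the bonds change. The path itself has a barrier of 98.9 kcal/mol in electronic energy above the minimum at the reactant end of the path at B3LYP-D3(BJ)/def2-SVP in the gas phase. A single-point check on the same geometries returns a barrier of 98.9 kcal/mol in electronic energy above the minimum at the reactant end of the path at ωB97M-V/def2-TZVP//B3LYP-D3(BJ)/def2-SVP in the gas phase.

Beyond the top, the thing to watch is what still ties the hydroxy aldehyde to the alkyne carbons. C9 is one possible link and C5 is the other. Close to the product end of the bond changes, 98% into the stretch of the path in which the bonds change, the electronic energy at B3LYP-D3(BJ)/def2-SVP in the gas phase stands at 57.2 kcal/mol above the minimum at the reactant end of the path; C9-C5 is 1.55 Å long (bond order 0.95), C9-C6 is 2.69 Å long (0.00), C7-C5 is 2.16 Å long (0.16).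

That leaves the question of the two breaking bonds, and the computed sequence settles it: along the path C9-C6 changes before C7-C5.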